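You asked: when two ketenes join into a four-membered ring, how high is the barrier, and which number should you quote?

Let us start from the drawn structures. In `[O:6]=[C:5]=CF` a fluorine sits on the carbon next to C5, and C5 carries O6. In `CO[CH:8]=[C:7]=O` a methoxy group sits on C8, and C8 is joined to C7, the central carbon of that ketene. The new bonds are C8-C5 and C7-O6, so a ring of C8, C5, O6 and C7 closes.

The step drawn here, read from left to right, is a [2+2] cycloaddition of two ketenes to a 4-alkylidene beta-lactone (the diketene type).

From these structures the forecaster reasoned that the methoxy group should make C8 a soft nucleophilic carbon, but it mistook the cause: C8 is nucleophilic through donation from the ketene's carbonyl oxygen. It reasoned that the fluorine should leave C5 electrophilic. C8 was thought to attack C5, and O6 would then close onto C7. The forecaster judged that such a matched pair should react without great difficulty. The forecaster thought that the electronic energy should still show a real hill. For the overall step, the forecaster reasoned that turning two cumulene pi bonds into two sigma bonds should pay strongly. It expected the four-membered lactone to give part of that back, so the step should be clearly favourable but not enormously so.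

Before any energy, one convention: the level is ωB97M-V/def2-TZVP//B3LYP-D3(BJ)/def2-SVP in the gas phase and the energies are given in electronic energy, unless something else is named; a barrier is counted from the separated molecules.

For the climb from the two separate ketenes, the calculation finds a barrier in electronic energy above the separated molecules at ωB97M-V/def2-TZVP//B3LYP-D3(BJ)/def2-SVP in the gas phase that comes to 7.0 kcal/mol.

The blind forecast of 22.0 kcal/mol for the barrier in electronic energy above the separated molecules at ωB97M-V/def2-TZVP//B3LYP-D3(BJ)/def2-SVP in the gas phase lies 15.0 kcal/mol over the calculated value.

The full passage from ketenes to lactone carries a reaction energy in electronic energy between the separate, relaxed molecules of the two sides at ωB97M-V/def2-TZVP//B3LYP-D3(BJ)/def2-SVP in the gas phase that comes to -48.3 kcal/mol.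

As for the balance of the two sides, the blind forecast of -24.0 kcal/mol for the reaction energy in electronic energy between the separate, relaxed molecules of the two sides at ωB97M-V/def2-TZVP//B3LYP-D3(BJ)/def2-SVP in the gas phase lies 24.3 kcal/mol over the calculated value.

Now take the same saddle point through the other kinds of energy. The first stop brings a barrier in electronic energy with zero-point energy above the separated molecules at ωB97M-V/def2-TZVP//B3LYP-D3(BJ)/def2-SVP in the gas phase that comes to 8.5 kcal/mol.

The enthalpy of activation is the heat content of the saddle point minus that of the starting molecules, with zero-point and thermal motion included. Here we have a barrier in enthalpy above the separated molecules at ωB97M-V/def2-TZVP//B3LYP-D3(BJ)/def2-SVP in the gas phase that comes to 7.8 kcal/mol.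

The step to free energy brings a barrier in free energy (harmonic, 1 atm) above the separated molecules at ωB97M-V/def2-TZVP//B3LYP-D3(BJ)/def2-SVP in the gas phase that comes to 21.0 kcal/mol.

A different treatment of the low modes leads to a barrier in free energy (low modes after Grimme, 1 atm) above the separated molecules at ωB97M-V/def2-TZVP//B3LYP-D3(BJ)/def2-SVP in the gas phase that comes to 21.2 kcal/mol.

Another standard state leads to a barrier in free energy (harmonic, 1 M) above the separated molecules at ωB97M-V/def2-TZVP//B3LYP-D3(BJ)/def2-SVP in the gas phase that comes to 19.1 kcal/mol.

Both changes at once bring a barrier in free energy (low modes after Grimme, 1 M) above the separated molecules at ωB97M-V/def2-TZVP//B3LYP-D3(BJ)/def2-SVP in the gas phase that comes to 19.3 kcal/mol.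

So far every count began at the separated molecules. A second starting point brings a barrier in electronic energy above the complex of the two partners at ωB97M-V/def2-TZVP//B3LYP-D3(BJ)/def2-SVP in the gas phase that comes to 8.5 kcal/mol.

The same start in free energy brings a barrier in free energy (harmonic, 1 atm) above the complex of the two partners at ωB97M-V/def2-TZVP//B3LYP-D3(BJ)/def2-SVP in the gas phase that comes to 13.1 kcal/mol.

Counted from the complex of the two partners the barrier in electronic energy at B3LYP-D3(BJ)/def2-SVP in the gas phase is 4.5 kcal/mol higher than counted from the separated molecules. Keep basis-set superposition in mind: with a double-zeta basis, partners that sit close use each other's basis functions, so the complex and the saddle point both come out a few kcal/mol too low relative to the separated molecules.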